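The forecaster had the two drawn structures, the list of bonds that change, and the method to be used. It had no geometry and no energy. The reactant is `C=[C:9]1O[CH:6]1/[C:2](C)=[C:3](\C)N`: a three-membered ring of C9, oxygen and C6, with a methylene group double-bonded to C9. C6 carries the alkene arm, in which C2 has a methyl group and C3 has a methyl and an amino group. The product is `C=[C:9]1O[CH:6]=[C:2](C)[C:3]1(C)N`, a five-membered ring that still holds the oxygen and still has the methylene group on C9. Between the two drawings C9-C3 forms and C6-C9 breaks. C6-C2 rises to a double bond, and C2-C3 drops to a single bond. The four reacting atoms C9, C6, C2 and C3 make up a ring of four at the saddle point.

The forecaster reasoned, mistakenly, that the amino group would push electron density toward C3 and make that carbon ready to capture C9; in an enamine the nucleophilic carbon is the far one, here C2. On that mistaken premise, it thought that positive character on C9 would be spread over the methylene carbon and the oxygen lone pairs, while negative character would gather on the amine-bearing side. The forecaster argued that this push and pull, plus the opening of the small ring, should help the cleavage. It also held that a real carbon-carbon bond still had to be broken and that the closing geometry would be awkward, so it expected a barrier of middling height. For the geometry, the forecaster expected the breaking bond to be considerably stretched and the forming bond to be still long. It judged that the transition state would be central.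

Now the calculation, geometry before energy. The saddle point has C9-C3 at 2.19 Å and C6-C9 at 1.76 Å at the transition state. A word on definitions comes next: the bond orders are of Wiberg's kind, in the IAO basis and the charges are IAO charges, at B3LYP-D3(BJ)/def2-SVP on the data set's geometries. The calculation gives a bond order of 0.34 for C9-C3 at the transition state and a bond order of 0.55 for C6-C9. On how far each has come: C9-C3 has made 35% of its change in bond order, and C6-C9 has made 44% of its change in bond order. For the pair, the two forming and breaking bonds have made 40% of their change in bond order on average. The two bonds of the arm show a bond order of 1.42 for C6-C2 and a bond order of 1.26 for C2-C3. The charges on the carbons give C9 with a charge of 0.13 e, C6 with a charge of 0.05 e and C3 with a charge of 0.15 e. The guess that negative character would gather on the amine-bearing side does not hold at C3, which is positive.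

How high is the climb? For what comes next, energies are given in electronic energy at B3LYP-D3/TZVP in the gas phase, unless something else is named, and a barrier is counted from the reactant as the data set optimised it on its own. The energies are the RGD1 data set's own, at B3LYP-D3/TZVP; the set assigned the saddle point to this reaction with a trained classifier and reports no path followed from it at a DFT level; bond orders and charges are ours, at B3LYP-D3(BJ)/def2-SVP on the data set's geometries. The calculation gives a 58.3 kcal/mol barrier in electronic energy at B3LYP-D3/TZVP in the gas phase (above the reactant as the data set optimised it on its own). The two sides are set against each other by a reaction energy of -24.2 kcal/mol in electronic energy at B3LYP-D3/TZVP in the gas phase (between the molecules of the two sides, each as the data set optimised it on its own). For the way back the calculation gives an 82.4 kcal/mol reverse barrier in electronic energy at B3LYP-D3/TZVP in the gas phase (above the product as the data set optimised it on its own).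

That leaves the four guesses, one at a time. On the energy, the blind forecast of 28.0 kcal/mol for the barrier in electronic energy at B3LYP-D3/TZVP in the gas phase (above the reactant as the data set optimised it on its own) came out 30.3 kcal/mol too low. On the forming bond, the blind forecast of 2.45 Å for C9-C3 at the transition state came out 0.26 Å too long. On the breaking bond, the forecast of 2.10 Å for C6-C9 came out 0.34 Å too long. On the look of the saddle point, the blind forecast that the transition state would be central does not hold: the saddle point is early.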